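I need the bonds that change, so I write the step down: `O=[S@:3](c1ccccn1)[O:6][CH2:4][C:5]#[CH:7]>>O=[S@@:3](c1ccccn1)([CH:7]=[C:5]=[CH2:4])=[O:6]`. C7-S3 forms. C4-O6 breaks. I hold on to those two and read the left side. S3 carries the pyridine ring, an oxo oxygen and O6. O6 is joined to the methylene carbon C4. C4 is joined to C5, and C5 is triple-bonded to the terminal carbon C7. Now the right side. S3 is joined directly to C7. C4 is a terminal methylene end, doubly bonded to C5. C5-C4 rises to a double bond. C7-C5 drops to a double bond. O6-S3 rises to a double bond. The sulfur keeps both its oxygens and gains a carbon. The step drawn here, read from left to right, is a [2,3] rearrangement of a propargyl sulfinate to an allenyl sulfone.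

The reacting atoms form a ring of five atoms at the saddle point. I take that saddle point and the minima on both sides as optimised at B3LYP-D3(BJ)/def2-SVP. Every other level here is a single point on those geometries. Three questions stay open. How high is the saddle point? Which sign does the reaction energy take? How much do the numbers differ from level to level?

Now I need energies. Barriers are counted from the reactant at its lowest located minimum; unless something else is named they are given in electronic energy, in the gas phase, at B3LYP-D3(BJ)/def2-SVP. The step has to pass a 35.1 kcal/mol barrier in electronic energy above the reactant at its lowest located minimum at B3LYP-D3(BJ)/def2-SVP in the gas phase. Its balance is a reaction energy in electronic energy between the reactant and the product, each at its lowest located minimum at B3LYP-D3(BJ)/def2-SVP in the gas phase that comes to 1.8 kcal/mol.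

I keep the same geometries and turn to B3LYP-D3(BJ)/6-31G(d). Here the step has to pass a 32.4 kcal/mol barrier in electronic energy above the reactant at its lowest located minimum at B3LYP-D3(BJ)/6-31G(d)//B3LYP-D3(BJ)/def2-SVP in the gas phase. From B3LYP-D3(BJ)/def2-SVP to B3LYP-D3(BJ)/6-31G(d)//B3LYP-D3(BJ)/def2-SVP the barrier, counted from the reactant at its lowest located minimum, falls by 2.7 kcal/mol; both barriers are in electronic energy in the gas phase. The balance of the step is a reaction energy in electronic energy between the reactant and the product, each at its lowest located minimum at B3LYP-D3(BJ)/6-31G(d)//B3LYP-D3(BJ)/def2-SVP in the gas phase that comes to -4.0 kcal/mol.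

One level remains, again on the same geometries. The step has to pass a 30.6 kcal/mol barrier in electronic energy above the reactant at its lowest located minimum at PBE0-D3(BJ)/def2-SVP//B3LYP-D3(BJ)/def2-SVP in the gas phase. From B3LYP-D3(BJ)/def2-SVP to PBE0-D3(BJ)/def2-SVP//B3LYP-D3(BJ)/def2-SVP the barrier, counted from the reactant at its lowest located minimum, falls by 4.5 kcal/mol; both barriers are in electronic energy in the gas phase. I close the count with the balance, a reaction energy in electronic energy between the reactant and the product, each at its lowest located minimum at PBE0-D3(BJ)/def2-SVP//B3LYP-D3(BJ)/def2-SVP in the gas phase that comes to -2.2 kcal/mol. Outside that comparison, ωB97M-V/def2-TZVP, which benchmarks usually find more accurate, gives this step a barrier of 30.4 kcal/mol and a reaction energy of -11.1 kcal/mol on the same geometries.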